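I have `[H]/[N:9]=[N+:7](/[CH:8]=O)[CH-:3]C>>[H]/[N:9]=[N:7]\[CH:3](C)[CH:8]=O` for the first reaction and `[H]/[O+:4]=[C-:2]\[CH:12](O)N(C)N>>CN(N)/[C:12](O)=[CH:2]\[OH:4]` for the second reaction. Between the formyl shift from nitrogen to carbon and the hydrogen shift from carbon to carbon, which has the higher barrier in electronic energy, which in free energy, and what becomes of the gap on the way?

I start with the first reaction. I read the reactant from the left. N9 carries one hydrogen and is drawn with a double bond to N7. N7 carries the positive charge. It has three neighbours: N9, C8 and C3. C8 is the carbon of a formyl group, with one hydrogen and one double bond to oxygen. C3 carries the negative charge, one hydrogen and a methyl group. Plus and minus sit on atoms that are bonded to each other. The molecule is an open chain.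

Now the product. C8 has left N7 and sits on C3. I commit: C3-C8 forms, C8-N7 breaks. One bond forms, one breaks. The formyl group travels whole; its hydrogen and its oxygen stay on C8. C3 now has four single bonds: to N7, to C8, to its methyl group, to its hydrogen. N7 is left with two neighbours, N9 and C3. Both formal charges are gone. The nitrogen-nitrogen double bond is drawn double on both sides of the arrow, and N9 keeps its hydrogen. What is new at the end is an aldehyde attached to carbon, where there was a formyl group on nitrogen. At the saddle point C3, N7 and C8 form a ring of three. N9 is labelled too and stands outside that ring. I count the bonds to hydrogen in the reactant: one on N9, one on C8, one on C3, three in the methyl group. Six. All six have the same partners in the product.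

I turn to the second reaction. O4 carries a hydrogen and the positive charge, and it is drawn with a double bond to C2. C2 carries the negative charge and has two neighbours, O4 and C12. C12 has four partners: C2, H12, a hydroxyl group and a nitrogen. That nitrogen bears a methyl group and an amino group. Again plus and minus sit on bonded atoms. Again an open chain.

Now its product. H12 has moved from C12 to C2. I commit: C2-H12 forms, C12-H12 breaks. C12-C2 rises to a double bond. C2-O4 drops to a single bond. O4 with its hydrogen is now a plain hydroxyl group. The charges are gone. What is new is a carbon-carbon double bond with a hydroxyl group at each end, and the nitrogen group still stands on C12. At the saddle point C2, H12 and C12 form a ring of three, and O4 stands outside it. I count the bonds to hydrogen in the reactant: one on O4, H12 on C12, one in the hydroxyl group, three in the methyl group, two in the amino group. Eight. Seven keep their partners.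

Where are the two alike? Each starts as one open chain and ends as one open chain. Each is drawn with a plus and a minus on neighbours and ends neutral. In each, something hops from one atom to the atom next door, one bond forms and one breaks, and three atoms make the ring at the saddle point with a fourth labelled atom outside.

Where do they part? In the first reaction the traveller is a formyl group, bound through its carbon, and it goes from nitrogen to carbon. In the second reaction the traveller is a lone hydrogen atom, and it goes from carbon to carbon. The first reaction keeps its double bonds where they are drawn. The second reaction moves one from carbon-oxygen to carbon-carbon. The surroundings differ too: two doubly bonded nitrogens and one oxygen here, two oxygens and two singly bonded nitrogens there. Put in one line, one or more of the bonds that form or break in the second reaction end at a hydrogen atom, in the first reaction none does; both start from one molecule and end as one.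

The level is ωB97M-V/def2-TZVP on geometries from B3LYP-D3(BJ)/def2-SVP in the gas phase throughout; each barrier is counted from the minimum at the reactant end of the path. Zero-point and thermal terms come from a frequency calculation at B3LYP-D3(BJ)/def2-SVP, at 298.15 K. The first reaction's barrier in kcal/mol: electronic energy 22.9; with zero-point energy 21.8; enthalpy 21.4; free energy (harmonic, 1 atm) 22.6; free energy (low modes after Grimme, 1 M) 22.4. For the second reaction, in kcal/mol: 21.5 in electronic energy, 18.9 with zero-point energy, 18.7 as an enthalpy, 19.1 as a free energy (harmonic, 1 atm), 19.1 as a free energy (low modes after Grimme, 1 M). Moving the standard state from 1 atm to 1 M leaves both free-energy barriers as they are: in each reaction one species goes in and one saddle point comes out. What is left of the last step once the standard state is set aside, about -0.2 in the first reaction and about -0.1 kcal/mol in the second, is the low modes' treatment after Grimme.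

For my formyl shift, with C3, N7 and C8 in the ring of three, the first reaction's zero-point step, -1.1 kcal/mol, lies between the first and the last tenth of the 665 reactions from one molecule with no hydrogen among the atoms whose bonds form or break, whose changing bonds close a ring of three: median -1.8, first and last tenth -2.6 and -1.0 kcal/mol. My hydrogen shift carries H12 from C12 to C2, and there the second reaction's zero-point step, -2.6 kcal/mol, lies above the last tenth of the 830 reactions from one molecule, where a hydrogen goes from carbon to carbon: median -3.7, first and last tenth -5.2 and -2.7 kcal/mol. Formyl group against hydrogen atom, side by side: with zero-point energy the second reaction's barrier changes by -2.6 and the first reaction's by -1.1 kcal/mol: the lower step, by 1.5 kcal/mol, is the second reaction's. In the second reaction C12-H12 is a bond to hydrogen, and it breaks. Over the six and the eight bonds to hydrogen that I counted, the calculation finds that the first reaction has six modes above 2,500 cm-1 in the reactant and six at the saddle point; the second has eight and seven; in both the first count equals the number of bonds to hydrogen atoms; the second reaction has one such mode fewer at its saddle point and one bond to hydrogen that breaks, C12-H12; the first reaction has none fewer and none that breaks. Sorted into hydrogen stretches and everything else, of the two zero-point steps the modes above 2,500 cm-1 give -0.3 in the first reaction and -3.3 kcal/mol in the second, 3.0 kcal/mol apart, the lower in the second reaction; all other modes together give -0.8 in the first and +0.7 kcal/mol in the second. Within my pair, a formyl group on the move against a hydrogen on the move, the zero-point step is the lower where a hydrogen is among the atoms whose bonds form or break, as in 79 of 100 pairs of this kind. The modes above 2,500 cm-1 are the stretches of the bonds to hydrogen; in the second reaction the hydrogen whose bond breaks has no such stretch at the saddle point, and that stretch's zero-point energy comes off the barrier. Now formyl shift against hydrogen shift, end to end: in electronic energy the first reaction's barrier is the higher by 1.4 kcal/mol, in free energy (low modes after Grimme, 1 M) by 3.3 kcal/mol: the gap has grown by 1.9 kcal/mol.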